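Let us begin with what the drawing gives us. The reaction is `[CH2:5]=[NH+:2][CH2-:6].COC[C:3]1=[CH:8]CCC1>>COC[C@:3]12CCC[C@H:8]1[CH2:6][NH:2][CH2:5]2`, and the acetoxymethyl member replaces the ring partner with `CC(=O)OC[C:3]1=[CH:8]CCC1`. The ylide `[CH2:5]=[NH+:2][CH2-:6]` has bare ends: hydrogens alone on C5 and C6, and one hydrogen on N2. In the ring, C8 bears one hydrogen and C3 bears the side chain, a methylene with an oxygen on it. Two new bonds, C5-C3 and C6-C8, form. So the group on C3 stands on an atom that gains a bond, and the change itself lies past that methylene and oxygen: a methyl in the methoxymethyl member, an acetyl in the acetoxymethyl member.

What should that do? The forecaster reasoned that each oxygen would act on the alkene only inductively, through the methylene. It expected the ester oxygen to pull slightly harder on the alkene and to lower its unoccupied orbital a little, and that would suit the ylide. It also thought that the carbonyl oxygen would make a somewhat stronger electrostatic contact with the nitrogen-hydrogen of the ylide. The forecaster judged both effects small because the substituent would be remote and saturated. It concluded that the acetoxymethyl member should have the marginally lower barrier, with the two barriers about the same.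

The level is ωB97M-V/def2-TZVP//B3LYP-D3(BJ)/def2-SVP in the gas phase, the energies are given in electronic energy and a barrier is counted from the separated molecules, unless something else is named. The blind forecast that the two barriers would come out about the same does not hold: the barrier in electronic energy above the separated molecules at ωB97M-V/def2-TZVP//B3LYP-D3(BJ)/def2-SVP in the gas phase for the acetoxymethyl member, 0.5 kcal/mol, is lower than that for the methoxymethyl member, 1.7 kcal/mol. On the size of the difference, the blind forecast of 0.4 kcal/mol for the gap between the two barriers in electronic energy above the separated molecules at ωB97M-V/def2-TZVP//B3LYP-D3(BJ)/def2-SVP in the gas phase came out 0.8 kcal/mol too small. In the calculation, the barrier in electronic energy above the separated molecules at ωB97M-V/def2-TZVP//B3LYP-D3(BJ)/def2-SVP in the gas phase of the methoxymethyl member lies 1.2 kcal/mol above that of the acetoxymethyl member.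

We turn to the two transition states. The charges are IAO charges and the bond orders are of Wiberg's kind, in the IAO basis, at B3LYP-D3(BJ)/def2-SVP. The varied group stands on C3. The bond we ask about next is C5-C3. C5-C3 at the transition state of the acetoxymethyl member, 2.57 Å, is longer than that bond at the transition state of the methoxymethyl member, 2.51 Å. Now we set C6-C8 beside it in each member: C5-C3 at the transition state of the acetoxymethyl member, 2.57 Å, is longer than C6-C8, 2.47 Å, and C5-C3 at the transition state of the methoxymethyl member, 2.51 Å, and C6-C8, 2.49 Å, are about the same. How far has each bond come? C6-C8 and C5-C3 are about equally far along at the transition state of the acetoxymethyl member, and C6-C8 and C5-C3 are about equally far along at the transition state of the methoxymethyl member. The transition state is early in both members. For the remaining distance and the charges on the reacting carbons, the two members are about the same in the C6-C8 distance, the charge on C5, the charge on C6, the charge on C3 and the charge on C8, all at the transition state.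

Where does the step end? The reaction energy in electronic energy between the separate, relaxed molecules of the two sides at ωB97M-V/def2-TZVP//B3LYP-D3(BJ)/def2-SVP in the gas phase for the acetoxymethyl member, -75.3 kcal/mol, is lower than that for the methoxymethyl member, -74.2 kcal/mol. For a last comparison of barriers, the barrier in electronic energy above the separated molecules at B3LYP-D3(BJ)/def2-SVP in the gas phase for the methoxymethyl member, -1.4 kcal/mol, is higher than that for the acetoxymethyl member, -2.9 kcal/mol.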